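`N#Cc1ccc(-c2ccc([C:6]3=[CH:5][C:9](=[O:7])[C:1](=[O:4])[O:2]3)cc2)cc1`

The ring holds five atoms: O2, C1, C9, C5 and C6. C1 carries the carbonyl oxygen O4 and is bonded to the ring oxygen O2 and to C9. C9 carries the carbonyl oxygen O7. C5 bears a hydrogen, and C6 bears a biphenyl group that ends in a cyano group.

The reaction as drawn is `N#Cc1ccc(-c2ccc([C:6]3=[CH:5][C:9](=[O:7])[C:1](=[O:4])[O:2]3)cc2)cc1>>N#Cc1ccc(-c2ccc([C:6]([CH:5]=[C:9]=[O:7])=[O:2])cc2)cc1.[C-:1]#[O+:4]`.

The step drawn here, read from left to right, is a loss of carbon monoxide from a furan-2,3-dione to an alpha-oxoketene.

What has to change? O2-C1 and C1-C9 break, so C1 leaves with O4 as carbon monoxide. O2 stays on C6 as a ketone oxygen, C5-C6 drops to a single bond, and C9 with O7 becomes the ketene end on C5.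

How high should the barrier be? The forecaster reasoned that the climb would cost energy because a cyclic array of bonds must reorganize and the ketene fragment would be only moderately stable. It thought that the weak carbon-carbon bond beside the two carbonyl groups would keep the barrier from being very high.

And the two sides of the reaction? The forecaster expected the product pair to lie above the reactant because a strong carbon-oxygen single bond and a carbon-carbon bond would be exchanged only for extra bond order in carbon monoxide and a cumulated ketene.

What does the climb come to? What follows is electronic energy at ωB97M-V/def2-TZVP on geometries from B3LYP-D3(BJ)/def2-SVP in the gas phase wherever nothing else is named, with each barrier counted from the reactant at its lowest located minimum. The calculation finds a barrier of 27.8 kcal/mol in electronic energy above the reactant at its lowest located minimum at ωB97M-V/def2-TZVP//B3LYP-D3(BJ)/def2-SVP in the gas phase. On the height of the climb, the blind forecast of 31.0 kcal/mol for the barrier in electronic energy above the reactant at its lowest located minimum at ωB97M-V/def2-TZVP//B3LYP-D3(BJ)/def2-SVP in the gas phase lies 3.2 kcal/mol over the calculated value.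

Which kind of energy is meant? Next comes a barrier of 25.1 kcal/mol in electronic energy with zero-point energy above the reactant at its lowest located minimum at ωB97M-V/def2-TZVP//B3LYP-D3(BJ)/def2-SVP in the gas phase. The thermal correction gives a barrier of 25.8 kcal/mol in enthalpy above the reactant at its lowest located minimum at ωB97M-V/def2-TZVP//B3LYP-D3(BJ)/def2-SVP in the gas phase. Entropy enters with a barrier of 23.5 kcal/mol in free energy (harmonic, 1 atm) above the reactant at its lowest located minimum at ωB97M-V/def2-TZVP//B3LYP-D3(BJ)/def2-SVP in the gas phase. Another treatment of the soft vibrations yields a barrier of 24.1 kcal/mol in free energy (low modes after Grimme, 1 atm) above the reactant at its lowest located minimum at ωB97M-V/def2-TZVP//B3LYP-D3(BJ)/def2-SVP in the gas phase.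

The standard state of a free energy says at which pressure or concentration each species is counted: a gas at a fixed pressure, a dissolved species at a fixed concentration. The concentration scale gives a barrier of 23.5 kcal/mol in free energy (harmonic, 1 M) above the reactant at its lowest located minimum at ωB97M-V/def2-TZVP//B3LYP-D3(BJ)/def2-SVP in the gas phase. The same scale also gives a barrier of 24.1 kcal/mol in free energy (low modes after Grimme, 1 M) above the reactant at its lowest located minimum at ωB97M-V/def2-TZVP//B3LYP-D3(BJ)/def2-SVP in the gas phase.

From where is the count taken? The minimum at the reactant end of the path is a starting point of its own, and from it the calculation gives a barrier of 27.9 kcal/mol in electronic energy above the minimum at the reactant end of the path at ωB97M-V/def2-TZVP//B3LYP-D3(BJ)/def2-SVP in the gas phase.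

Where does the step lead? The step has a reaction energy in electronic energy between the minima at the two ends of the path at B3LYP-D3(BJ)/def2-SVP in the gas phase that comes to 19.0 kcal/mol. The calculation also holds a reaction energy in electronic energy between the minima at the two ends of the path at ωB97M-V/def2-TZVP//B3LYP-D3(BJ)/def2-SVP in the gas phase that comes to 12.1 kcal/mol. The two sides show a reaction energy in electronic energy between the separate, relaxed molecules of the two sides at ωB97M-V/def2-TZVP//B3LYP-D3(BJ)/def2-SVP in the gas phase that comes to 14.0 kcal/mol. The blind forecast of 6.0 kcal/mol for the reaction energy in electronic energy between the separate, relaxed molecules of the two sides at ωB97M-V/def2-TZVP//B3LYP-D3(BJ)/def2-SVP in the gas phase lies 8.0 kcal/mol under the calculated value.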